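What sits on the reacting atoms of `O=[C:9]([N:2]=[N+:5]=[N-:8])[CH2:1]Oc1ccccc1>>[N:8]#[N:5].O=[C:9]=[N:2][CH2:1]Oc1ccccc1`? C9 is a carbonyl carbon: it holds its oxygen by a double bond and has two single bonds besides, one to C1 and one to N2. C1 is a methylene carbon, and its other neighbour is the ether oxygen of a phenoxy group, whose phenyl ring has six carbons. N2 is the inner end of the azide chain of N2, N5 and N8. As drawn, N2 is double-bonded to N5 and N5 is double-bonded to N8, with a formal positive charge on N5 and a formal negative charge on N8.

Which bonds must change to reach the right-hand side? One molecule stands on the left and two on the right. N5 and N8 leave as dinitrogen, so N2-N5 breaks and N5-N8 rises to a triple bond, and the two formal charges are gone. On the right, C1 stands on N2 and has no bond to C9, so C1-N2 forms and C1-C9 breaks. C9-N2 rises to a double bond. That makes one bond that forms and two that break, while two others change their order, all in the same step.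

What is left on the product side? C9 now has two double bonds, one to its oxygen and one to N2, and this is an isocyanate group. N2 carries C1 and C9. The phenoxy group is still on C1, and its ring is the same on both sides. Every atom of the reactant is found again in the two products.

How high is the barrier of this step?

Energies are electronic, at B3LYP-D3(BJ)/def2-SVP; the barrier is counted from the minimum at the reactant end of the path; each number in a solvent rests on single points at the gas-phase geometries and is set against the gas phase; 0.5 kcal/mol or less counts as about the same. For this step the calculation finds a barrier of 35.7 kcal/mol in the gas phase.

In the conductor-like model acetonitrile lowers the barrier by 0.2 kcal/mol and toluene lowers it by 0.1 kcal/mol: both count as about the same as in the gas phase. In SMD acetonitrile raises the barrier by 0.4 kcal/mol and toluene leaves it unchanged to the tenth of a kcal/mol: both count as about the same as in the gas phase. For acetonitrile SMD leaves the barrier 0.6 kcal/mol above the conductor-like model's, the larger of the two gaps between the models.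

Charges are IAO charges. The labelled atoms are the methylene carbon C1, the carbonyl carbon C9 and the three azide nitrogens N2, N5 and N8, and at them C1-N2 forms, C1-C9 and N2-N5 break, C9-N2 rises to a double bond and N5-N8 rises to a triple bond. At the transition state the labelled atoms bear 0.36 e less charge, signs aside, than at the reactant end of the path. Take 100 steps computed alike whose labelled atoms bear over 0.10 e less charge, signs aside, at the transition state: acetonitrile in the conductor-like model lowers the barrier in 31 of them, leaves it about the same in 36 and raises it in 33; this step is among the 36 with about the same barrier; in SMD acetonitrile leaves this step's barrier about the same.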